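The case under discussion, as drawn, is `C(C#CCC1(c2ccccc2)SCCCS1)[N:5](CCC)CCC.[Cl:3][CH2:8]C(=O)NC>>C(C#CC[N+:5]([CH2:8]C(NC)=O)(CCC)CCC)C1(c2ccccc2)SCCCS1.[Cl-:3]`. N5 is a nitrogen with three carbon substituents: two propyl groups and a methylene joined to one carbon of a carbon-carbon triple bond. The other carbon of that triple bond carries a second methylene, which is attached to a ring carbon bearing a phenyl group; the ring has six members, two of them sulfur atoms. C8 is a methylene carbon with two hydrogens, bonded to Cl3 and to the carbonyl carbon of an amide whose nitrogen bears a methyl group and one hydrogen.

In kind, the step is a substitution of halide by a tertiary amine.

N5-C8 forms and C8-Cl3 breaks. In the products, N5 carries four carbon substituents and a formal positive charge, and Cl3 is chloride. Several matters remain open. How long are these two bonds at the transition state? What angle do N5, C8 and Cl3 make there? How far has each bond changed, and which partner gives up electrons? How large is the barrier?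

The computation yields C8-Cl3 at 1.79 Å at the path's start. The computed saddle point shows lengths of 2.09 Å for N5-C8 and 2.32 Å for C8-Cl3 in the transition state, and the three atoms make an angle N5-C8-Cl3 of 170° at the transition state. Set beside these is N5-C8 measuring 1.51 Å at the path's product end.

In what follows, GFN2-xTB gave the Wiberg bond orders and the charges. The saddle point has N5-C8 with a bond order of 0.34 at the transition state and C8-Cl3 with a bond order of 0.51. On the question of electrons, the substrate has given up charge at the transition state, and the chloroacetamide has taken up charge at the saddle point.

There remains the energy. A neural network potential named OrbMol v2 supplied both energies and geometries. For the figure below, counting starts at the two partners' complex, in gas-phase free energy (298 K and 1 atm, low modes after Grimme), if nothing else is said. The calculation gives this step a 27.0 kcal/mol barrier. The path was traced from one initial conformer. The potential mimics ωB97M-V with def2-TZVPD.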